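Question: for the fragmentation `C=[CH:7][N:4](N)[CH2:6][N:1](N)N>>N[N:4]=[CH2:6].C=[CH:7][N:1](N)N`, how high is the barrier, how long are the two breaking bonds at the saddle point, and where does the transition state stand between the two sides?

The forecaster thought at once of a four-centre exchange. In the drawn structures the reactant `C=[CH:7][N:4](N)[CH2:6][N:1](N)N` holds a methylene carbon, C6, between two nitrogen atoms, N4 and N1. N4 bears the vinyl group through C7 and one amino group, while N1 bears two amino groups. On the product side stand `N[N:4]=[CH2:6]` and `C=[CH:7][N:1](N)N`. Between the two pictures N1-C7 forms, N4-C7 breaks, C6-N1 breaks, and C6-N4 rises to a double bond. The reacting atoms form a ring of four atoms at the transition state.

The forecaster reasoned that a ring of this size would be electronically unfavourable, so the barrier should be high. It thought that several features could soften this. In the forecaster's view the lone pair on N4 could push N1 out and leave iminium-like character, which the amino group on N4 should stabilise. The forecaster argued that N1 would then take on negative, amide-like character, and that its two amino groups would help only a little. It reasoned that N1 could attack C7 through the pi system of the vinyl group, so that a vinyl group should shift more easily than an alkyl group. The forecaster concluded that C6-N1 should be largely cleaved at the saddle point. It expected N4-C7 to be stretched to a lesser degree while N1 comes near C7. The forecaster judged that charge separation without a surrounding medium would keep the barrier high. With one bond expected to be largely gone and the vinyl transfer expected to be in mid-course, the forecaster judged that the transition state would be central.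

Bond orders (Wiberg, IAO basis) and IAO charges are ours, at B3LYP-D3(BJ)/def2-SVP on the geometries of the RGD1 data set. The saddle point and the energies are that set's own: electronic energies at B3LYP-D3/TZVP in the gas phase, each side as the set optimised it, each molecule on its own. The set assigned the saddle point to this reaction with a trained classifier, and it reports no path followed from it at a DFT level.

The answer begins with the geometry of the four-membered ring. For the bond between the vinyl carbon and its original nitrogen, the optimised saddle point has N4-C7 measuring 2.09 Å at the transition state. On this length, the forecast of 1.75 Å for N4-C7 is 0.34 Å shorter than the calculated value. The new bond to the vinyl carbon can be set beside it: N4-C7 at the transition state, 2.09 Å, is longer than N1-C7, 1.54 Å. The bond between the methylene carbon and the departing nitrogen comes next, and the calculation finds C6-N1 measuring 1.52 Å at the transition state. The forecast of 2.35 Å for C6-N1 is 0.83 Å longer than the calculated value.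

The bond orders describe the same picture in another measure. Of the two breaking bonds, the bond order of N4-C7 at the transition state, 0.35, is smaller than that of C6-N1, 0.87. The remaining two ring bonds show an N1-C7 bond order of 0.83 at the transition state and a C6-N4 bond order of 1.08. Expressed as shares of each bond's change between reactant and product, N1-C7 has made 73% of its change in bond order, and N4-C7 has made 69% of its change in bond order. For the methylene-nitrogen bond, C6-N1 has made 11% of its change in bond order. Two comparisons are given by the calculation: at the transition state, C6-N1 is less advanced than N1-C7, and N4-C7 is further along than C6-N1 at the transition state. Over all three, on average the three forming and breaking bonds stand at 51% of their change in bond order at the transition state. As to where the saddle point stands between the two sides, the blind forecast that the transition state would be central holds: the transition state is central.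

The energies complete the answer. The two sides differ by a reaction energy of 11.7 kcal/mol. For the back reaction the data set has a reverse barrier above the separate products that comes to 58.8 kcal/mol. In the forward direction the computed result is a barrier above the reactant that comes to 70.4 kcal/mol. For this last quantity, the blind forecast of 68.0 kcal/mol for the barrier lies 2.4 kcal/mol under the calculated value.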